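In `Fc1cccc([N:1]=[N+:9]=[N-:5])c1.C[C:4](C(=O)C(F)(F)F)=[CH2:2]>>C[C@:4]1(C(=O)C(F)(F)F)[N:1](c2cccc(F)c2)[N:9]=[N:5][CH2:2]1` the forecaster pictured a carbon-carbon double bond polarised by the methyl and trifluoroacetyl groups on C4, but mistook C2 for the nucleophilic terminus; as the β carbon of an enone, it is the electrophilic one. As drawn, from left to right, this step is a 1,3-dipolar cycloaddition of an azide to an alkene. Partner A is `[N-:5]=[N+:9]=[N:1]c1cccc(F)c1`, which bears N1, N5 and N9, and partner B is `[CH2:2]=[C:4](C)C(=O)C(F)(F)F`, which bears C2 and C4. In the drawing, N1 bears the aryl ring and N5 is the terminal nitrogen. C2 is the methylene end of the double bond, and C4 bears the methyl and trifluoroacetyl groups. As drawn, N1-C4 and N5-C2 form, N1-N9 drops to a single bond, C4-C2 drops to a single bond, and the product `C[C@@]1(C(=O)C(F)(F)F)CN=NN1c1cccc(F)c1` holds a five-membered ring.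

The forecaster reasoned that partner A would react through its occupied frontier orbital and, mistakenly, that N5 would carry the largest coefficient there; in an azide the end with the larger coefficient is the substituted nitrogen, here N1. The empty orbital of partner B should have its largest coefficient on C2, so by the forecaster's reasoning N5-C2 should be the shorter of the two forming bonds at the transition state. N1-C4 was expected to stay the longer one on account of the aryl ring on N1 and the two groups on C4. The forecaster thought the carbonyl group on C4 would lower the barrier. The forecaster concluded that long forming bonds and an exothermic step would place the transition state early on the path.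

The calculation locates a saddle point with a single imaginary frequency of 426i cm-1. The path runs in one stage. The reacting atoms form a ring of five atoms at the transition state, and the arrangement is s-trans: the oxygen of the non-reacting carbonyl group on C4 lies on the side of its bond to C4 away from the double bond C4-C2. The terminal end of the azide unit comes first in the discussion, and the optimised structure has N5-C2 measuring 1.93 Å at the transition state. The forecast of 2.12 Å for N5-C2 turned out 0.19 Å too long. The nitrogen that bears the aryl ring faces C4, with N1-C4 measuring 2.26 Å. The forecast of 2.40 Å for N1-C4 turned out 0.14 Å too long, which counts as a hit. Set side by side, N5-C2 at the transition state, 1.93 Å, is shorter than N1-C4, 2.26 Å. The ring of the product has N5-C2 measuring 1.47 Å at the product end of the path and N1-C4 measuring 1.48 Å.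

Lengths are one measure of a forming bond, and a second measure is available. By bond order is meant the Wiberg bond order in the IAO basis, by charge the IAO charge, at B3LYP-D3(BJ)/def2-SVP. The two new bonds appear with N5-C2 with a bond order of 0.49 at the transition state and N1-C4 with a bond order of 0.25. Among the bonds of the two partners, the calculation has N1-N9 with a bond order of 1.40 and C4-C2 with a bond order of 1.40, and beside them stands N5-N9 with a bond order of 2.04. N5-C2 has covered 48% of the way to its product bond order, while N1-C4 has covered 27% of the way to its product bond order. On average the two forming bonds stand at 37% of their change in bond order. As to the position of the saddle point on the path, the blind forecast that the transition state would be early holds: the transition state is early. Within the motion across the saddle point, N5-C2 makes up 82% of the stretching of the two forming bonds in the imaginary mode. Along the path N5-C2 changes before N1-C4.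

The charges can be read atom by atom. N1 carries -0.26 e on N1 at the reactant end of the path and -0.18 e on N1 at the transition state. The terminal nitrogen has -0.15 e on N5 at the reactant end of the path and -0.13 e on N5 at the transition state. Over the two partners the calculation places a net charge of -0.01 e on partner A at the transition state and a net charge of 0.01 e on partner B at the transition state.

The energies remain. The setting, unless another is named: electronic energy, B3LYP-D3(BJ)/def2-TZVP//B3LYP-D3(BJ)/def2-SVP, the gas phase, with a barrier measured from the separated molecules. Turning to the frontier orbitals of the two partners, the gap from the HOMO of partner B to the LUMO of partner A at B3LYP-D3(BJ)/def2-SVP, 6.5 eV, is larger than the gap from the HOMO of partner A to the LUMO of partner B at B3LYP-D3(BJ)/def2-SVP, 4.1 eV. The cost of reaching the saddle point can be split by partner: the 23.5 kcal/mol of electronic energy to distort partner A, the 8.9 kcal/mol of electronic energy to distort partner B and the electronic interaction energy of -22.9 kcal/mol between them add up to the barrier of 9.5 kcal/mol in electronic energy above the separated molecules at B3LYP-D3(BJ)/def2-SVP in the gas phase. For the step as a whole, the calculation gives a reaction energy of -15.2 kcal/mol at B3LYP-D3(BJ)/def2-TZVP//B3LYP-D3(BJ)/def2-SVP in the gas phase, in electronic energy, between the separate, relaxed molecules of the two sides. The climb itself comes out as a barrier of 14.7 kcal/mol at B3LYP-D3(BJ)/def2-TZVP//B3LYP-D3(BJ)/def2-SVP in the gas phase, in electronic energy, above the separated molecules. The blind forecast of 17.0 kcal/mol for the barrier in electronic energy above the separated molecules at B3LYP-D3(BJ)/def2-TZVP//B3LYP-D3(BJ)/def2-SVP in the gas phase turned out 2.3 kcal/mol too high. On the same geometries the more reliable ωB97M-V/def2-TZVP gives this step a barrier of 16.8 kcal/mol and a reaction energy of -26.1 kcal/mol.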